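Which way round does `C[CH:8]=[N+:2]=[N-:6]` add to the ring double bond of `[CH:3]1=[C:5](C2OCCO2)CCC1`, and how high is the barrier?

Let us begin with the bonds. Two bonds form: C8, the carbon that carries the methyl group, and N6, the terminal nitrogen, each join one carbon of the ring double bond. C5 is the ring carbon that bears the dioxolane ring, and C3 is the one that bears a hydrogen. C3-C5 drops to a single bond, and C8-N2 drops to a single bond. The new ring has five atoms: C8, N2, N6, C3 and C5.

Here the road forks. One pairing makes C8-C5 and N6-C3: `C[CH:8]=[N+:2]=[N-:6].C1C[CH:3]=[C:5](C2OCCO2)C1>>C[C@@H:8]1[N:2]=[N:6][C@H:3]2CCC[C@@:5]12C1OCCO1`. The other pairing makes C8-C3 and N6-C5: `C[CH:8]=[N+:2]=[N-:6].C1C[CH:3]=[C:5](C2OCCO2)C1>>C[C@@H:8]1[N:2]=[N:6][C@:5]2(C3OCCO3)CCC[C@H:3]12`. Each pairing also comes in two forms that differ in the configuration at C8. Path 2 has a partner in path 1, which ends in `C[C@H]1N=N[C@]2(C3OCCO3)CCC[C@H]12`, and path 4 has a partner in path 3, which ends in `C[C@H]1N=N[C@H]2CCC[C@]21C1OCCO1`.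

There are four paths to follow, then, and two questions to put to each. How far has each new bond come at its transition state? And how high is each barrier?

For the progress of a bond, the bond orders are of Wiberg's kind, in the IAO basis, at B3LYP-D3(BJ)/def2-SVP. The optimised structure of the C8-C5 pairing shows lengths of 2.30 Å for C8-C5 and 2.24 Å for N6-C3 at the transition state of path 4, and C8-C5 has made 33% of its change in bond order. For its other new bond, N6-C3 has made 31% of its change in bond order.

Turning to the C8-C3 pairing, the calculation has lengths of 2.28 Å for C8-C3 and 2.33 Å for N6-C5 at the transition state of path 2, and C8-C3 has made 33% of its change in bond order. For its other new bond, N6-C5 has made 26% of its change in bond order.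

The partner with the other configuration at C8 shows lengths of 2.25 Å for C8-C3 and 2.35 Å for N6-C5 at the transition state of path 1, and C8-C3 has made 33% of its change in bond order. For its other new bond, N6-C5 has made 25% of its change in bond order.

Back at the C8-C5 pairing, the remaining structure has lengths of 2.30 Å for C8-C5 and 2.25 Å for N6-C3 at the transition state of path 3, and C8-C5 has made 33% of its change in bond order. For its other new bond, N6-C3 has made 31% of its change in bond order.

Now for the heights. Here the level is ωB97M-V/def2-TZVP//B3LYP-D3(BJ)/def2-SVP in the gas phase, energies are told in electronic energy and a barrier is measured from the separated molecules, save where something else is named. One saddle point of the C8-C5 pairing has a 13.7 kcal/mol barrier in electronic energy above the separated molecules at ωB97M-V/def2-TZVP//B3LYP-D3(BJ)/def2-SVP in the gas phase on path 4. One saddle point of the C8-C3 pairing has a 12.3 kcal/mol barrier in electronic energy above the separated molecules at ωB97M-V/def2-TZVP//B3LYP-D3(BJ)/def2-SVP in the gas phase on path 2. The other C8-C3 saddle point comes to an 11.4 kcal/mol barrier in electronic energy above the separated molecules at ωB97M-V/def2-TZVP//B3LYP-D3(BJ)/def2-SVP in the gas phase on path 1. The other C8-C5 saddle point comes to a 12.9 kcal/mol barrier in electronic energy above the separated molecules at ωB97M-V/def2-TZVP//B3LYP-D3(BJ)/def2-SVP in the gas phase on path 3.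

How do the two C8-C3 saddle points stand to each other? The barrier in electronic energy above the separated molecules at ωB97M-V/def2-TZVP//B3LYP-D3(BJ)/def2-SVP in the gas phase of path 1 and that of path 2 lie 0.9 kcal/mol apart, which counts as about the same. Path 1 and path 2 lie too close to name a winner.

Next, set each C8-C3 path beside a C8-C5 path. The barrier in electronic energy above the separated molecules at ωB97M-V/def2-TZVP//B3LYP-D3(BJ)/def2-SVP in the gas phase on path 3, 12.9 kcal/mol, is higher than that on path 1, 11.4 kcal/mol. The barrier in electronic energy above the separated molecules at ωB97M-V/def2-TZVP//B3LYP-D3(BJ)/def2-SVP in the gas phase on path 4, 13.7 kcal/mol, is higher than that on path 2, 12.3 kcal/mol. The whole fork spans a range of 2.3 kcal/mol between the lowest and the highest value of the barrier in electronic energy above the separated molecules at ωB97M-V/def2-TZVP//B3LYP-D3(BJ)/def2-SVP in the gas phase in the series.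

And the products? One C8-C5 product comes to a reaction energy of -44.5 kcal/mol in electronic energy between the separate, relaxed molecules of the two sides at ωB97M-V/def2-TZVP//B3LYP-D3(BJ)/def2-SVP in the gas phase on path 4. One C8-C3 product comes to a reaction energy of -45.5 kcal/mol in electronic energy between the separate, relaxed molecules of the two sides at ωB97M-V/def2-TZVP//B3LYP-D3(BJ)/def2-SVP in the gas phase on path 2. The other C8-C3 product comes to a reaction energy of -46.7 kcal/mol in electronic energy between the separate, relaxed molecules of the two sides at ωB97M-V/def2-TZVP//B3LYP-D3(BJ)/def2-SVP in the gas phase on path 1. The other C8-C5 product comes to a reaction energy of -45.7 kcal/mol in electronic energy between the separate, relaxed molecules of the two sides at ωB97M-V/def2-TZVP//B3LYP-D3(BJ)/def2-SVP in the gas phase on path 3.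

Where on the way do the saddle points lie? The transition state is early in all four paths. And do the two new bonds keep pace in the C8-C5 pairing? C8-C5 and N6-C3 are about equally far along at the transition state of path 4, and C8-C5 and N6-C3 are about equally far along at the transition state of path 3.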